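`CO[B:8](OC)[CH2:7][C:5](C)=[O:1]`

Bonds to account for: B8-O1 forms and B8-C7 breaks, in `CO[B:8](OC)[CH2:7][C:5](C)=[O:1]>>CO[B:8](OC)[O:1][C:5](C)=[CH2:7]`. As drawn, from left to right, this step is a 1,3-shift of boron from carbon to oxygen in an alpha-boryl ketone.

Start with the reactant. It is a neutral, open-chain molecule with no ring anywhere and no formal charge on any atom. B8 carries three groups: two methoxy groups and the methylene carbon C7. C7 has two hydrogens, and its remaining bond goes to the carbonyl carbon C5. C5 carries a methyl group and a double bond to O1, and O1 has nothing else attached. The four reacting atoms therefore lie along one chain, B8, C7, C5, O1, three bonds from end to end, with boron at one end and the carbonyl oxygen at the other.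

The other two bonds of that chain change in the same step: C7-C5 rises to a double bond, and C5-O1 drops to a single bond. Nothing enters and nothing leaves, so reactant and product are isomers, with one molecule on each side. No hydrogen changes partner. The methoxy groups keep their bonds to boron, and the methyl group keeps its bond to C5. B8 has three neighbours on both sides as drawn, and so does C5.

New in the product: O1 now bridges B8 and C5, B8 bears three oxygens and no carbon, and C7 is a methylene end doubly bonded to C5.

The geometries come from B3LYP-D3(BJ)/def2-SVP; the barriers, electronic energies in the gas phase, count from the reactant at its lowest located minimum. This step's barrier is 29.2 kcal/mol at B3LYP-D3(BJ)/def2-SVP and 27.2 kcal/mol at ωB97M-V/def2-TZVP: it moves by -2.0 kcal/mol. Over 50 steps of the class, computed alike, that change has a median of -1.9 kcal/mol; its middle eight tenths run from -2.9 kcal/mol to -0.8 kcal/mol: this step lies inside that span. What to allow for on a next step of this class computed alike: 1.1 kcal/mol around the barrier at B3LYP-D3(BJ)/def2-SVP with the class's median added, as in eight of ten or more of these steps. For this step the sum is 27.3 kcal/mol and the barrier at ωB97M-V/def2-TZVP 27.2 kcal/mol: 0.1 kcal/mol apart, within the allowance; without the median added the miss is 2.0 kcal/mol; this step is itself among the 50 steps counted.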